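`[BH3-:4][NH3+:5].COc1cccc([C:9](C(F)(F)F)=[O:1])c1>>[BH2:4][NH2:5].COc1cccc([C@@H:9](C(F)(F)F)[OH:1])c1`

`[BH3-:4][NH3+:5].Fc1cccc([C:9](C(F)(F)F)=[O:1])c1>>[BH2:4][NH2:5].Fc1cccc([C@H:9](C(F)(F)F)[OH:1])c1`

One class holds both reactions shown: taken from left to right as drawn, either one is a transfer of two hydrogens from an amine borane to a carbonyl group.

A single group separates the two structures: the 3-methoxyphenyl member has a methoxy group on the benzene ring of the ketone, and the 3-fluorophenyl member has a fluorine atom at the same ring position. The ring is attached to C9 through one ring carbon, and the varied group stands meta to that carbon, so the group's ring-bound atom lies four bonds from C9. The varied group therefore sits neither on an atom whose bonds change nor next to one; it lies further off, at the same place on both sides of each reaction. The left-hand side of each reaction holds two molecules. One is the amine borane, with H4 on B4, H5 on N5, a formal negative charge on B4 and a formal positive charge on N5. The other is the ketone, in which C9 carries the trifluoromethyl group and the ring and is double-bonded to O1. The right-hand side also holds two molecules: a neutral boron-nitrogen molecule with two hydrogens on B4 and two on N5, and a secondary alcohol. Two bonds are new on the right-hand side, H4-C9 and H5-O1, and two are gone, B4-H4 and H5-N5. C9-O1 drops to a single bond, and C9 now bears four different groups.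

A reaction energy is, for both members, the difference between the separate, relaxed molecules of the two sides, left-hand side subtracted from right-hand side; only the medium changes; the reaction energies stay electronic and at B3LYP-D3(BJ)/def2-SVP; the same structures, those optimised in the gas phase, are used in both media; two reaction energies within 1.0 kcal/mol of each other are too close to call; otherwise the more negative one is named as the lower.

The 3-methoxyphenyl member's reaction energy in the gas phase amounts to -23.2 kcal/mol, the 3-fluorophenyl member's to -24.3 kcal/mol, so that the 3-fluorophenyl member lies 1.1 kcal/mol lower.

The reaction energies in a conductor-like polarizable continuum model of toluene are -18.1 kcal/mol (the 3-methoxyphenyl member) and -19.2 kcal/mol (the 3-fluorophenyl member): the 3-fluorophenyl member is lower in reaction energy by 1.1 kcal/mol.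

The difference, the 3-fluorophenyl member's reaction energy less the 3-methoxyphenyl member's, is what a formal exchange would cost or give: the 3-fluorophenyl member's reaction forwards together with the 3-methoxyphenyl member's backwards.

Between the gas phase and the conductor-like model of toluene the shifts in reaction energy are +5.1 kcal/mol for the 3-methoxyphenyl member, +5.1 kcal/mol for the 3-fluorophenyl member: the difference stays at -1.1 kcal/mol, the same to the tenth.

In this class, where 271 pairs of 249 reactions are counted, by size, reaction energies shift by 5.8 kcal/mol in the median and differences change by 0.4 kcal/mol; eight in ten differences change by no more than 0.7 kcal/mol; a lower member is named in the gas phase in 198 pairs; in the conductor-like model of toluene that member stays lower in 190, gives way in none, and the call is too close in 8; that count includes this pair.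

Given a further pair from this class, estimate the difference in the conductor-like model of toluene by the one in the gas phase; eight times out of ten the two lie within 0.7 kcal/mol; the ranking is kept in 190 of 198 ranked pairs; the 0.4 kcal/mol of a difference compares with 5.8 kcal/mol for a reaction energy on its own: at least double; what is measured is the change of medium, not the error of the continuum model.

The rule holds exactly here: the difference is the same to the tenth at both settings; and the 3-fluorophenyl member keeps the lower reaction energy from the gas phase to the conductor-like model of toluene.

How often such an estimate holds was counted on some computed cases of the class; for further cases it may hold less often.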